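I start at the reactant end, with the two molecules as drawn. The step on my page is `Br[C:3]#[N+:5][O-:9].C1COC([C:8]#[N:6])O1>>Br[c:3]1[n:5][o:9][c:8](C2OCCO2)[n:6]1`. The step drawn here, read from left to right, is a 1,3-dipolar cycloaddition of a nitrile oxide to a cyano group.

I read one molecule. It is `Br[C:3]#[N+:5][O-:9]`. Bromine sits on C3. C3 carries a triple bond to N5. N5 bears the formal plus charge and is bonded to O9, which bears the formal minus charge. That gives me a chain of three atoms, C3, N5 and O9. C3 and O9 are its two ends.

Now the other molecule, `C1COC([C:8]#[N:6])O1`. Its cyano group is C8 triple-bonded to N6. C8 hangs on a five-membered ring that holds two oxygen atoms. That ring carries no label in the reaction, and I keep it out of my bookkeeping.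

Now the product side, `Br[c:3]1[n:5][o:9][c:8](C2OCCO2)[n:6]1`. I trace its ring: C3, N5, O9, C8, N6, and back to C3. Bromine stays on C3. The ring with the two oxygen atoms stays on C8. Two bonds form: C3-N6 closes one side, O9-C8 closes the other. The formal charges on N5 and O9 are gone in the drawing. Those two new bonds are what I follow.

Now I fix the terms for the numbers. The level is B3LYP-D3(BJ)/def2-SVP in the gas phase, the energies are given in electronic energy and a barrier is counted from the complex of the two partners, unless something else is named. Bond orders are Wiberg bond orders in the IAO basis and charges are IAO charges.

I take C3-N6 and O9-C8 at the reactant side of the stretch. The point at 2% of the stretch of the path in which the bonds change has an electronic energy at B3LYP-D3(BJ)/def2-SVP in the gas phase of 9.7 kcal/mol above the complex of the two partners, with 2.41 Å for C3-N6 (bond order 0.07), 2.45 Å for O9-C8 (0.07).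

The path runs in one stage.

How high is the barrier for this path? The calculation gives a barrier of 14.6 kcal/mol above the complex of the two partners, in electronic energy at B3LYP-D3(BJ)/def2-SVP in the gas phase. Beside that stands a barrier of 16.5 kcal/mol above the complex of the two partners, in electronic energy at ωB97M-V/def2-TZVP//B3LYP-D3(BJ)/def2-SVP in the gas phase.

Where does the transition state lie? The transition state is reached at 30% of the stretch of the path in which the bonds change.

How far have the two forming bonds come there? At the transition state the two forming bonds stand, on average, at 21% of their change in bond order; under 40% counts as early and over 60% as late, so it is early; the per cent of the stretch measures something else, the place on the way.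

I commit to that and look at C3-N6 and O9-C8 at the saddle point. The point at 30% of the stretch of the path in which the bonds change has an electronic energy at B3LYP-D3(BJ)/def2-SVP in the gas phase of 14.6 kcal/mol above the complex of the two partners, with 2.10 Å for C3-N6 (bond order 0.28), 2.19 Å for O9-C8 (0.22). The point at 30% of that stretch is not the path's end: its energy stands 70.5 kcal/mol above the minimum at the product end of the path. The step comes with a reaction energy of -55.9 kcal/mol between the minima at the two ends of the path, in electronic energy at B3LYP-D3(BJ)/def2-SVP in the gas phase.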